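Question: what does "the barrier" of the exo addition of `C=CC(=C)Cl` to `O=C1C=CC(=O)O1` mean, and how high is it?

Start from the drawn structures. In `Cl[C:3]([CH:2]=[CH2:7])=[CH2:6]` the chlorine sits on C3, an inner carbon of the four-carbon chain, and both ends, C6 and C7, are methylene groups. In `O=C1OC(=O)[CH:4]=[CH:8]1` C4 and C8 each stand next to a carbonyl group of the anhydride ring. C7-C8 forms and C6-C4 forms, which gives `O=C1OC(=O)[C@@H]2CC=C(Cl)C[C@H]12`. The reacting atoms form a ring of six atoms at the exo transition state.

The forecaster reasoned that chlorine pulls electron density away from the chain, and it reasoned that the lone pairs of chlorine give part of it back. The forecaster thought that the two carbonyl groups should ease the attack on the anhydride's double bond. For the reaction energy it reasoned that trading two pi bonds for two sigma bonds should release much energy, and it thought that lost conjugation would take some of it back.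

Now the convention: barriers are counted from the separated molecules; unless something else is named they are given in electronic energy, in the gas phase, at ωB97M-V/def2-TZVP//B3LYP-D3(BJ)/def2-SVP. The saddle point stands at a barrier of 15.3 kcal/mol in electronic energy above the separated molecules at ωB97M-V/def2-TZVP//B3LYP-D3(BJ)/def2-SVP in the gas phase. On this height, the blind forecast of 17.0 kcal/mol for the barrier in electronic energy above the separated molecules at ωB97M-V/def2-TZVP//B3LYP-D3(BJ)/def2-SVP in the gas phase was 1.7 kcal/mol too high, which counts as a hit. The product side comes out with a -46.5 kcal/mol reaction energy in electronic energy between the separate, relaxed molecules of the two sides at ωB97M-V/def2-TZVP//B3LYP-D3(BJ)/def2-SVP in the gas phase. The blind forecast of -40.0 kcal/mol for the reaction energy in electronic energy between the separate, relaxed molecules of the two sides at ωB97M-V/def2-TZVP//B3LYP-D3(BJ)/def2-SVP in the gas phase was 6.5 kcal/mol too high.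

Next, the kind of energy. With vibrations at rest included, the calculation finds a barrier of 16.8 kcal/mol in electronic energy with zero-point energy above the separated molecules at ωB97M-V/def2-TZVP//B3LYP-D3(BJ)/def2-SVP in the gas phase. The thermal step beyond that leads to a barrier of 16.2 kcal/mol in enthalpy above the separated molecules at ωB97M-V/def2-TZVP//B3LYP-D3(BJ)/def2-SVP in the gas phase. The same saddle point also carries a barrier of 29.5 kcal/mol in free energy (harmonic, 1 atm) above the separated molecules at ωB97M-V/def2-TZVP//B3LYP-D3(BJ)/def2-SVP in the gas phase. Treating the low modes differently yields a barrier of 30.0 kcal/mol in free energy (low modes after Grimme, 1 atm) above the separated molecules at ωB97M-V/def2-TZVP//B3LYP-D3(BJ)/def2-SVP in the gas phase. The standard state of a free energy is the agreed concentration or pressure at which every species is counted. At the other standard state the value is a barrier of 28.1 kcal/mol in free energy (low modes after Grimme, 1 M) above the separated molecules at ωB97M-V/def2-TZVP//B3LYP-D3(BJ)/def2-SVP in the gas phase.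

Finally, the starting point of the count. The two partners form a complex, and from there one obtains a barrier of 19.2 kcal/mol in electronic energy above the complex of the two partners at ωB97M-V/def2-TZVP//B3LYP-D3(BJ)/def2-SVP in the gas phase.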